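Student: How close can somebody come to the boat transition state of this rearrangement with nothing but the drawn structures?

Let me start with what the forecaster had in hand. It saw the reactant `CC(C)(C)[C:7]([O:2][CH2:9][CH:1]=[CH2:4])=[CH2:6]` and the product `CC(C)(C)[C:7](=[O:2])[CH2:6][CH2:4][CH:1]=[CH2:9]`, the list of bonds that change, the boat shape that was asked about, and the method. It saw no energy, no distance and no bond order.

The drawing itself tells this. O2 links C7 to the methylene C9. C6-C4 forms and O2-C9 breaks. C7-O2 rises to a double bond, and so does C9-C1. C6-C7 drops to a single bond, and C1-C4 does likewise. The reacting atoms form a ring of six atoms at the transition state. The tert-butyl group is attached to C7.

Now the reasoning. The forecaster reasoned that the six atoms would pass their electrons round in a single event, with no intermediate on the way. It thought that the tert-butyl group, attached to neither end of the forming or breaking bond, should do little to the barrier beyond a slight help to the developing carbonyl group. The forecaster argued that a boat should cost somewhat above what a chair would cost, and its barrier guess was built on that idea. For the geometry it expected a stretched carbon-oxygen bond and a still distant pair of carbon atoms. The forecaster judged that making and breaking would each be about midway, so the transition state was expected to be central.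

On to the calculated geometry, beginning with the new bond. The optimised saddle point has C6-C4 measuring 2.39 Å at the transition state, against C6-C4 measuring 1.54 Å at the product end of the path. The blind forecast of 2.30 Å for C6-C4 at the transition state came out 0.09 Å too short, which counts as a hit. The bond to oxygen starts with O2-C9 measuring 1.42 Å at the reactant end of the path, and the saddle point shows O2-C9 measuring 1.95 Å at the transition state. For this distance, the forecast of 1.98 Å for O2-C9 came out 0.03 Å too long, which counts as a hit.

How far have the two bonds come? A word on definitions: bond orders are Wiberg bond orders in the IAO basis and charges are IAO charges, at B3LYP-D3(BJ)/def2-SVP. By that count, C6-C4 has made 31% of its change in bond order at the transition state, and O2-C9 has made 56% of its change in bond order. Making thus lags behind breaking, and falls short of the forecaster's guess that each would be about midway. Over the pair, the two forming and breaking bonds have made 44% of their change in bond order on average. On where the saddle point lies, the blind forecast that the transition state would be central holds: the saddle point is central.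

That leaves the height. As a convention, energies are given in free energy (low modes after Grimme, 1 M) at ωB97X-D/def2-TZVP//B3LYP-D3(BJ)/def2-SVP in the gas phase, unless something else is named, and a barrier is counted from the minimum at the reactant end of the path. The calculation gives a barrier of 34.9 kcal/mol in free energy (low modes after Grimme, 1 M) above the minimum at the reactant end of the path at ωB97X-D/def2-TZVP//B3LYP-D3(BJ)/def2-SVP in the gas phase. Here the blind forecast of 34.0 kcal/mol for the barrier in free energy (low modes after Grimme, 1 M) above the minimum at the reactant end of the path at ωB97X-D/def2-TZVP//B3LYP-D3(BJ)/def2-SVP in the gas phase came out 0.9 kcal/mol too low, which counts as a hit.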